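`Fc1ccccc1[C:8]#[N+:9][O-:6].FC(F)(F)[C:2]#[CH:7]>>Fc1ccccc1-[c:8]1[n:9][o:6][cH:7][c:2]1C(F)(F)F`

`Fc1ccccc1[C:8]#[N+:9][O-:6].C1CC1[C:2]#[CH:7]>>Fc1ccccc1-[c:8]1[n:9][o:6][cH:7][c:2]1C1CC1`

As drawn, from left to right, either reaction is a 1,3-dipolar cycloaddition of a nitrile oxide to an alkyne.

A single group separates the two drawings: C2 of the alkyne carries a trifluoromethyl group in the trifluoromethyl member and a cyclopropyl group in the cyclopropyl member. The nitrile oxide is the same molecule in both reactions. Its carbon C8 is triple-bonded to N9, which bears a formal positive charge and is bonded to O6, which bears a formal negative charge. C8 also carries a benzene ring with a fluorine atom ortho to the point of attachment. The alkyne is terminal: C7 carries a hydrogen atom, and C2, joined to C7 by the triple bond, carries the varied group. In both members two bonds form, C8-C2 and O6-C7, and no bond breaks as drawn. The triple bonds C8-N9 and C2-C7 each become bonds of a new ring. The varied group stands directly on a reacting atom, C2, which gains the new bond to C8. Each product is an isoxazole, a five-membered ring running C8, N9, O6, C7, C2 and back to C8. In this ring C8 bears the fluorophenyl ring, C7 keeps its hydrogen atom, and C2 keeps the trifluoromethyl group in the trifluoromethyl member and the cyclopropyl group in the cyclopropyl member.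

The geometries come from B3LYP-D3(BJ)/def2-SVP for both levels; the numbers compared are electronic energies in the gas phase; for either member a barrier is the height above the separated molecules; at 1.0 kcal/mol or less a gap counts as too close to call.

At B3LYP-D3(BJ)/def2-SVP one finds a barrier of 6.7 kcal/mol for the trifluoromethyl member and of 11.3 kcal/mol for the cyclopropyl member: the trifluoromethyl member has the lower barrier, by 4.6 kcal/mol.

For the trifluoromethyl member the barrier at B3LYP-D3(BJ)/def2-TZVP is 10.5 kcal/mol, for the cyclopropyl member it is 14.5 kcal/mol; between the two lies a gap of 4.0 kcal/mol, the trifluoromethyl member being the lower.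

Set against B3LYP-D3(BJ)/def2-SVP, B3LYP-D3(BJ)/def2-TZVP moves the trifluoromethyl member's barrier by +3.8 kcal/mol and the cyclopropyl member's by +3.2 kcal/mol: the gap (the cyclopropyl member's barrier less the trifluoromethyl member's) goes from +4.6 kcal/mol to +4.0 kcal/mol and so moves by 0.6 kcal/mol.

Across 244 counted pairs of 171 reactions in this class, the same change of level moves a barrier by 2.5 kcal/mol in the median and a pair's gap by 0.3 kcal/mol, sizes without sign; eight of ten gaps move by 0.8 kcal/mol or less; the order that is called at B3LYP-D3(BJ)/def2-SVP, in 130 pairs, stands at B3LYP-D3(BJ)/def2-TZVP in 112, is turned round in none and is too close to call in 18; the class's count takes in this pair too.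

Should a further pair of this class come up, take the gap at B3LYP-D3(BJ)/def2-SVP as the estimate of the gap at B3LYP-D3(BJ)/def2-TZVP, usually to within 0.8 kcal/mol; the barriers themselves move at least twice as far: 2.5 kcal/mol in the median against 0.3 kcal/mol; these numbers are on the change of level alone, not on how true either level is.

With 0.6 kcal/mol, the move of this pair's gap lies within the allowance of 0.8 kcal/mol; the order of the two holds, with the trifluoromethyl member the lower at B3LYP-D3(BJ)/def2-SVP as at B3LYP-D3(BJ)/def2-TZVP.

How often such an estimate holds was counted on some computed cases of the class; for further cases it may hold less often.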